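`C[C:7]#[C:8]C.c1cncc([S:6][OH:1])c1>>C/[CH:7]=[C:8](\C)[S@@:6](c1cccnc1)=[O:1]`

`C[C:7]#[C:8]C.Fc1c(F)c(F)c([S:6][OH:1])c(F)c1F>>C/[CH:7]=[C:8](\C)[S@:6](c1c(F)c(F)c(F)c(F)c1F)=[O:1]`

Each of the two reactions drawn here, read from left to right, is a syn addition of a sulfenic acid to an alkyne over five centres, giving the vinyl sulfoxide.

The two structures differ in the group on S6, which is a 3-pyridyl ring in the 3-pyridyl member and a pentafluorophenyl ring in the pentafluorophenyl member. That group is bonded directly to S6, an atom that gains a bond in the reaction. One partner is common to both members: an alkyne whose two carbons, C7 and C8, each carry a methyl group. The other partner is a sulfenic acid, in which S6 carries the ring and a hydroxyl group made up of O1 and H1. In the 3-pyridyl ring, one nitrogen atom stands two ring bonds from the carbon attached to sulfur. In the pentafluorophenyl ring, every carbon other than the one attached to sulfur carries a fluorine atom.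

In both members, H1 passes from O1 to C7 and S6 attaches to C8: the bonds C7-H1 and C8-S6 form, and O1-H1 breaks. C7-C8, a triple bond in the alkyne, is a double bond in the product, and O1-S6 goes from a single to a double bond. In each product, C7 carries its methyl group and the former H1, C8 carries its methyl group and S6, and S6 carries O1 and its ring.

One set of geometries, from B3LYP-D3(BJ)/def2-SVP, serves both levels; for either member a barrier is the height above the separated molecules; the numbers compared are electronic energies in the gas phase; at 1.0 kcal/mol or less a gap counts as too close to call.

The 3-pyridyl member's barrier stands at 10.7 kcal/mol and the pentafluorophenyl member's at 12.9 kcal/mol at B3LYP-D3(BJ)/def2-SVP, a gap of 2.2 kcal/mol with the 3-pyridyl member as the lower.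

At ωB97M-V/def2-TZVP one finds a barrier of 16.5 kcal/mol for the 3-pyridyl member and of 19.2 kcal/mol for the pentafluorophenyl member; the gap is 2.7 kcal/mol, and the lower barrier is the 3-pyridyl member's.

The change from B3LYP-D3(BJ)/def2-SVP to ωB97M-V/def2-TZVP moves the 3-pyridyl member's barrier by +5.8 kcal/mol and the pentafluorophenyl member's by +6.3 kcal/mol: the gap (the pentafluorophenyl member's barrier less the 3-pyridyl member's) goes from +2.2 kcal/mol to +2.7 kcal/mol and so moves by 0.5 kcal/mol.

For the 212 pairs counted in this class, which 169 reactions make up, a barrier's move has a median size of 6.2 kcal/mol, a gap's move one of 0.3 kcal/mol, and eight of ten gaps move by no more than 0.6 kcal/mol; the order that is called at B3LYP-D3(BJ)/def2-SVP, in 99 pairs, stands at ωB97M-V/def2-TZVP in 91, is turned round in none and is too close to call in 8; the count holds this pair too.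

Should a further pair of this class come up, the gap at ωB97M-V/def2-TZVP is estimated as the gap at B3LYP-D3(BJ)/def2-SVP, plus or minus 0.6 kcal/mol in eight cases of ten; a barrier by itself moves by 6.2 kcal/mol in the median, at least twice as far as a gap (0.3 kcal/mol); what is counted is how the change of level carries through a pair, not the error of either level.

With 0.5 kcal/mol, the move of this pair's gap lies within the 0.6 kcal/mol that eight of ten keep; the pair's order holds: the 3-pyridyl member has the lower barrier at B3LYP-D3(BJ)/def2-SVP and at ωB97M-V/def2-TZVP.

How often such an estimate holds was counted on some computed cases of the class; for further cases it may hold less often.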